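`C[C:3](=[O:10])[C:2](c1ccccn1)=[C:9]=[O:7].FC(F)(F)[CH:5]=[O:4]>>C[C:3]1=[C:2](c2ccccn2)[C:9](=[O:7])[O:4][C@H:5](C(F)(F)F)[O:10]1`

`C[C:3](=[O:10])[C:2](c1ccccn1)=[C:9]=[O:7].C[CH:5]=[O:4]>>C[C:3]1=[C:2](c2ccccn2)[C:9](=[O:7])[O:4][C@H:5](C)[O:10]1`

One class holds both reactions shown: taken from left to right as drawn, either one is a [4+2] cycloaddition of an alpha-oxoketene with a carbonyl compound to a 1,3-dioxin-4-one.

One group separates the two reactions: C5 carries a trifluoromethyl group in the trifluoromethyl member and a methyl group in the methyl member. The left-hand side of both holds the same alpha-oxoketene, in which C2 bears a pyridine ring and an acetyl group. C9 and O7 complete the ketene unit, while C3 and O10 are the carbonyl carbon and oxygen of the acetyl group. Its partner is an aldehyde with the carbonyl atoms C5 and O4: trifluoroacetaldehyde in the trifluoromethyl member, acetaldehyde in the methyl member. The right-hand side of each reaction holds one molecule, built on a six-membered ring that runs through O10, C3, C2, C9, O4 and C5. Two bonds stand there that the left-hand side lacks: O10-C5 and C9-O4. No link between two atoms is gone from the drawing. C5-O4 drops to a single bond, O10-C3 drops to a single bond, and C2-C9 drops to a single bond, whereas C3-C2 rises to a double bond. The changed group sits on C5 on both sides: on the left-hand side on the aldehyde carbon, on the right-hand side on the ring carbon between O4 and O10. It therefore stands directly on an atom whose bonds change.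

The four reaction energies are electronic energies, computed for the gas phase; the structures of reactants and products were optimised once, at B3LYP-D3(BJ)/def2-SVP, and both levels use them; right-hand side less left-hand side, taken between the separate, relaxed molecules of the two sides: that is either member's reaction energy; which member has the lower, that is the more negative, reaction energy is said only for differences above 1.0 kcal/mol. The reaction energies at M06-2X/def2-TZVP are -34.9 kcal/mol (the trifluoromethyl member) and -33.4 kcal/mol (the methyl member); the two differ by 1.5 kcal/mol, with the trifluoromethyl member the lower. At ωB97M-V/def2-TZVP the reaction energy of the trifluoromethyl member is -32.7 kcal/mol and that of the methyl member -31.5 kcal/mol, so that the trifluoromethyl member lies 1.2 kcal/mol lower. The difference, the methyl member's reaction energy less the trifluoromethyl member's, is what a formal exchange would cost or give: the methyl member's reaction forwards together with the trifluoromethyl member's backwards. As the level changes, the trifluoromethyl member's reaction energy shifts by +2.2 kcal/mol, the methyl member's by +1.9 kcal/mol: the difference goes from +1.5 kcal/mol to +1.2 kcal/mol, a change of 0.3 kcal/mol. In this class, where 824 pairs of 468 reactions are counted, signs aside, the median is 1.9 kcal/mol for a reaction energy's shift and 0.3 kcal/mol for a difference's change, and 0.5 kcal/mol bounds the change in eight pairs out of ten; ranking is possible at M06-2X/def2-TZVP for 567 pairs: at ωB97M-V/def2-TZVP the ranking comes out the same in 527, opposite in none, too close to call in 40; that count includes this pair. If the pair is a new one of this class, take the difference as it stands at M06-2X/def2-TZVP and use that value at ωB97M-V/def2-TZVP: eight pairs out of ten stay within 0.5 kcal/mol; the lower member stays the lower in 527 of 567 pairs that can be ranked; one reaction energy alone shifts by 1.9 kcal/mol in the median, at least double the 0.3 kcal/mol of a difference; the counts compare one setting with the other and give no verdict on either level. Carried over unchanged, this pair's difference would be off by 0.3 kcal/mol, within the 0.5 kcal/mol allowed; the ranking is the same both times: the trifluoromethyl member lies lower at M06-2X/def2-TZVP and at ωB97M-V/def2-TZVP.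

How often such an estimate holds was counted on some computed cases of the class; for further cases it may hold less often.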